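The question: how high is the barrier of the step `COC(=O)[C:2]1=[C:7](c2ccccc2)[N:4](C)[C:5](=[O:3])[C:10]1=[O:6]>>COC(=O)[C:2](/[C:7](c1ccccc1)=[N:4]/C)=[C:10]=[O:6].[C-:5]#[O+:3]`, how long are its two breaking bonds at the transition state, and where on the path does that transition state stand?

The forecaster thought that the two ring bonds at C5 would be unequal partners. It reasoned that C5-C10 would be weak and long because that bond joined two carbonyl carbons with nothing to hold it. The forecaster thought that N4-C5 would resist stretching because it was an amide bond with partial double-bond character from the nitrogen lone pair. From this contrast one would expect C5-C10 to be stretched further than N4-C5 at the transition state. The forecaster argued that the amide stabilisation would have to be sacrificed and that two bonds would have to reorganise at once; it concluded that these two costs would make up the electronic barrier. The forecaster judged that the step would be roughly thermoneutral or mildly uphill in electronic energy. It concluded that the transition state should be central, neither very early nor very late.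

The drawing gives the frame for the answer. The five-membered ring of `COC(=O)[C:2]1=[C:7](c2ccccc2)[N:4](C)[C:5](=[O:3])[C:10]1=[O:6]` holds C2, C7, N4, C5 and C10. C5 carries O3 and C10 carries O6. The ester group stands on C2, the phenyl group on C7 and the methyl group on N4. N4-C5 and C5-C10 are the two bonds that break. C5 and O3 leave as `[C-]#[O+]`, and the remaining atoms stay in the open chain `C/[N:4]=[C:7](/[C:2](=[C:10]=[O:6])C(=O)OC)c1ccccc1`. In that chain N4-C7 rises to a double bond, C10-C2 rises to a double bond, and C2-C7 drops to a single bond.

The step drawn here, read from left to right, is a loss of carbon monoxide from a pyrrole-2,3-dione to an imidoylketene.

The path has a single stage.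

Energies come next, and energies are given in electronic energy at ωB97M-V/def2-TZVP//B3LYP-D3(BJ)/def2-SVP in the gas phase, unless something else is named, and a barrier is counted from the minimum at the reactant end of the path. The climb comes out as a barrier of 43.0 kcal/mol in electronic energy above the minimum at the reactant end of the path at ωB97M-V/def2-TZVP//B3LYP-D3(BJ)/def2-SVP in the gas phase. The blind forecast of 37.0 kcal/mol for the barrier in electronic energy above the minimum at the reactant end of the path at ωB97M-V/def2-TZVP//B3LYP-D3(BJ)/def2-SVP in the gas phase lies 6.0 kcal/mol under the calculated value. The balance of the whole step comes to a reaction energy of 27.0 kcal/mol in electronic energy between the minima at the two ends of the path at ωB97M-V/def2-TZVP//B3LYP-D3(BJ)/def2-SVP in the gas phase. At this level the step is further uphill than the forecaster's guess of roughly thermoneutral or mildly uphill.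

Now the geometry, taking the bond to the nitrogen. The path starts from N4-C5 measuring 1.40 Å at the reactant end of the path and passes through N4-C5 measuring 2.11 Å at the transition state. The forecast of 1.72 Å for N4-C5 is 0.39 Å shorter than the calculated value.

C5-C10 is the other breaking bond. Here the calculation has C5-C10 measuring 1.56 Å at the reactant end of the path and then C5-C10 measuring 2.27 Å at the transition state. The forecast of 2.15 Å for C5-C10 is 0.12 Å shorter than the calculated value and counts as a hit.

How far the bonds have changed is the next question, and the charges are IAO charges and the bond orders are of Wiberg's kind, in the IAO basis, at B3LYP-D3(BJ)/def2-SVP. The two breaking bonds show an N4-C5 bond order of 0.30 at the transition state and a C5-C10 bond order of 0.24. Within the chain that stays behind, the calculation has an N4-C7 bond order of 1.71, a C10-C2 bond order of 1.43 and a C2-C7 bond order of 1.08. The two carbon-oxygen bonds of the carbonyl groups stand at a C5-O3 bond order of 2.33 and a C10-O6 bond order of 2.04.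

The carbon that departs carries 0.38 e on C5 at the reactant end of the path and 0.18 e on C5 at the transition state. Its neighbour in the ring carries 0.31 e on C10 at the reactant end of the path and 0.46 e on C10 at the transition state.

The two breaking bonds have made 73% of their change in bond order on average. The pair of breaking bonds has a synchronicity of 1.00 at the transition state. The blind forecast that the transition state would be central does not hold: the transition state is late.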